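In the drawn reaction `N#Cc1ccc([N+:9]#[C-:4])cc1.CO[c:8]1[n:7][n:6][c:1](OC)[n:5][n:11]1>>CO[C@:8]12[C:4](=[N:9]c3ccc(C#N)cc3)[C@:1](OC)([N:6]=[N:7]1)[N:5]=[N:11]2`, C1 and C8 each bear a methoxy group, C1 sits between N5 and N6, and C8 sits between N7 and N11. C4 is the terminal carbon of its partner, bound to N9 alone, and N9 bears an aryl ring with a cyano group in the para position. Partner A is `[C-:4]#[N+:9]c1ccc(C#N)cc1`, which bears C4 and N9, and partner B is `CO[c:8]1[n:7][n:6][c:1](OC)[n:5][n:11]1`, which bears C1, N5, N6, N7, C8 and N11. The step drawn here, read from left to right, is a [4+1] cycloaddition of an isocyanide to a 1,2,4,5-tetrazine.

Two bonds form, C4-C8 and C4-C1, and C4 comes to bridge the two ring carbons, which become tetrahedral and keep their methoxy groups. N6-N7 rises to a double bond, and so does N11-N5. C8-N7 drops to a single bond, and so do C8-N11, N5-C1 and C1-N6. C4-N9, drawn triple in partner A, is drawn double in the product.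

The forecaster reasoned that the electron-poor ring would make C1 and C8 natural acceptors for the lone pair of C4. It reasoned that the methoxy groups would blunt this acceptor character and raise the barrier. The forecaster thought that the cyano group would weaken the nucleophilicity of C4 and help it take density back into its empty orbital. The forecaster judged that these effects would roughly balance when it estimated the barrier. The forecaster reasoned that the lone pair would reach one ring carbon first, and that the second bond would lag. From the structures it expected one forming bond to be clearly shorter than the other, with C4-C1 the shorter and well ahead in bond order.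

The saddle point, with a single imaginary frequency of 238i cm-1, has C4-C8 at 1.98 Å and C4-C1 at 1.96 Å at the transition state. The forecast of 2.55 Å for C4-C8 turned out 0.57 Å too long. The forecast of 2.10 Å for C4-C1 turned out 0.14 Å too long, which counts as a hit. For comparison, the path ends with C4-C8 at 1.57 Å at the product end of the path and C4-C1 at 1.56 Å.

How far has each bond come? Bond orders are Wiberg bond orders in the IAO basis and charges are IAO charges, at B3LYP-D3(BJ)/def2-SVP. The saddle point has C4-C8 with a bond order of 0.41 at the transition state and C4-C1 with a bond order of 0.41. C4-C8 has made 48% of its change in bond order, and C4-C1 has made 49% of its change in bond order. The blind forecast that C4-C1 would be further along than C4-C8 at the transition state does not hold: C4-C1 and C4-C8 are about equally far along at the transition state. The structure has a synchronicity of 0.99 at the transition state, and the saddle point is central. Within the ring, the nitrogen-nitrogen bonds appear as N11-N5 with a bond order of 1.57 at the transition state and N6-N7 with a bond order of 1.64.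

Which partner gives electrons? Partner A has given up 0.15 e of charge at the transition state, and partner B has taken up 0.15 e of charge at the transition state.

Here the level is ωB97M-V/def2-TZVP//B3LYP-D3(BJ)/def2-SVP in the gas phase, energies are told in electronic energy and a barrier is measured from the complex of the two partners, save where something else is named. What does it cost to bend each partner into shape? The electronic distortion energy of partner A at B3LYP-D3(BJ)/def2-SVP in the gas phase, 0.1 kcal/mol, is smaller than that of partner B, 35.7 kcal/mol. Set against this cost stands an electronic interaction energy of -17.9 kcal/mol between the two distorted partners at the transition state at B3LYP-D3(BJ)/def2-SVP in the gas phase.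

How high is the barrier? The calculation gives a barrier of 28.4 kcal/mol above the complex of the two partners, in electronic energy at ωB97M-V/def2-TZVP//B3LYP-D3(BJ)/def2-SVP in the gas phase. The blind forecast of 17.0 kcal/mol for the barrier in electronic energy above the complex of the two partners at ωB97M-V/def2-TZVP//B3LYP-D3(BJ)/def2-SVP in the gas phase turned out 11.4 kcal/mol too low. The step closes with a reaction energy that comes to 8.1 kcal/mol between the minima at the two ends of the path, in electronic energy at ωB97M-V/def2-TZVP//B3LYP-D3(BJ)/def2-SVP in the gas phase.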